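Bonds to sort out in `CCC/C(C)=[C:1]1\[CH2:3][C:6](=O)[O:9]1>>CCCC(C)=[C:1]=[O:9].O=[C:6]=[CH2:3]`: C3-C1 and C6-O9 break, while C3-C6 and O9-C1 each rise to a double bond. As drawn, from left to right, this step is a [2+2] cycloreversion of a 4-alkylidene beta-lactone to two ketenes. Start with the reactant, since everything happens in its ring. It has one four-membered ring, made of C1, C3, C6 and O9. C1 is the ring carbon with the exocyclic double bond. Its partner outside the ring is an unlabelled alkene carbon bearing a methyl group and a propyl chain. C3 is a methylene carbon with two hydrogens, placed between C1 and C6. C6 is the carbonyl carbon of the ring ester and carries the exocyclic oxygen. O9 is the ring oxygen, singly bonded to both C6 and C1. Neither C1 nor C6 carries a hydrogen.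

The two bonds that break lie on opposite sides of the ring and share no atom, so the ring comes apart into the pairs O9-C1 and C3-C6. No bond to hydrogen changes, and the methyl group, the propyl chain and the carbonyl oxygen stay where they are. What is new: C1 now has a double bond to O9 beside its double bond to the alkene carbon, which makes the disubstituted ketene `CCCC(C)=C=O`. C6 now has a double bond to C3 beside its double bond to the carbonyl oxygen, which makes the parent ketene `C=C=O`.

On geometries from B3LYP-D3(BJ)/def2-SVP throughout: electronic energies in the gas phase, with barriers from the reactant at its lowest located minimum. This step's barrier reads 52.0 kcal/mol at B3LYP-D3(BJ)/def2-SVP and 54.8 kcal/mol at ωB97M-V/def2-TZVP, a move by +2.8 kcal/mol. Of its class 55 steps are computed alike: for them that move has a median of +2.0 kcal/mol, and eight of ten lie between +0.8 kcal/mol and +3.6 kcal/mol: this step lies inside that span. What to allow for on a next step of this class computed alike: 1.6 kcal/mol around the barrier at B3LYP-D3(BJ)/def2-SVP with the class's median added, as in eight of ten or more of these steps. For this step too the sum came within the allowance: 54.0 kcal/mol, 0.8 kcal/mol from its barrier at ωB97M-V/def2-TZVP; with nothing added the two barriers lie 2.8 kcal/mol apart; this step is itself among the 55 steps counted.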